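`[CH2:7]=[N+:6]=[N-:4].FC(F)[C:1]#[CH:5]>>FC(F)[C:1]1=[CH:5][CH2:7][N:6]=[N:4]1`

`C[Si](C)(C)[CH:7]=[N+:6]=[N-:4].FC(F)[C:1]#[CH:5]>>C[Si](C)(C)[C@@H:7]1[N:6]=[N:4][C:1](C(F)F)=[CH:5]1`

The pair shown is made of two reactions of a single class: from left to right as drawn, a 1,3-dipolar cycloaddition of a diazo compound to an alkyne each time.

Same in both the hydrogen member and the trimethylsilyl member: the left-hand side holds the alkyne, with C1 and C5 triply bonded, a difluoromethyl group on C1 and a hydrogen on C5, beside a diazo compound, its chain C7, N6, N4 carrying a formal plus on N6 and a formal minus on N4. The right-hand side of each is one molecule with a ring of five atoms: C1, C5, C7, N6, N4. Two bonds are new on that side: C7-C5 and N4-C1. Nothing is drawn as broken outright, but C1-C5 drops from a triple to a double bond and C7-N6 drops to a single bond. The formal charges are gone as well. The hydrogen member has two hydrogens on C7. In the trimethylsilyl member, one of those places holds a trimethylsilyl group, joined to C7 through silicon. That group sits directly on an atom whose bonds change: on the left-hand side on the end carbon of the diazo chain, on the right-hand side on the ring carbon bonded to C5 and N6, which is drawn there as a stereocentre.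

The four reaction energies are electronic energies, computed for the gas phase; either member's reaction energy is a difference between the separate, relaxed molecules of the two sides: right-hand side less left-hand side; lower means more negative or less positive, and a lower member is named only where the two differ by more than 1.0 kcal/mol; structures are not part of the comparison: reactants and products are those optimised at B3LYP-D3(BJ)/def2-SVP for both levels.

The reaction energies at B3LYP-D3(BJ)/def2-SVP are -58.6 kcal/mol (the hydrogen member) and -61.7 kcal/mol (the trimethylsilyl member); the two differ by 3.1 kcal/mol, with the trimethylsilyl member the lower.

Taken at ωB97M-V/def2-TZVP, the reaction energy is -60.7 kcal/mol in the hydrogen member's case and -62.3 kcal/mol in the trimethylsilyl member's; the trimethylsilyl member's reaction energy is the lower of the two, by 1.6 kcal/mol.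

On paper, the trimethylsilyl member's reaction forwards and the hydrogen member's backwards add up to an exchange, whose energy is the trimethylsilyl member's reaction energy less the hydrogen member's.

The step from B3LYP-D3(BJ)/def2-SVP to ωB97M-V/def2-TZVP changes the reaction energy of the hydrogen member by -2.1 kcal/mol and that of the trimethylsilyl member by -0.6 kcal/mol; that takes the difference from -3.1 kcal/mol to -1.6 kcal/mol: a change of 1.5 kcal/mol.

The count for this class covers 329 pairs built from 315 reactions: one reaction energy shifts by 2.5 kcal/mol and a pair's difference by 0.5 kcal/mol (median sizes); in eight pairs out of ten the difference changes by 1.6 kcal/mol at most; 261 pairs can be ranked at B3LYP-D3(BJ)/def2-SVP, and at ωB97M-V/def2-TZVP the ranking is unchanged in 236, reversed in 6 and lost, as too close, in 19; that count includes this pair.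

If the pair is a new one of this class, the difference at B3LYP-D3(BJ)/def2-SVP is kept as the estimate at ωB97M-V/def2-TZVP, with 1.6 kcal/mol either way covering eight cases out of ten; in 236 of the 261 ranked pairs the lower member stays the same; single reaction energies are shifted at least twice as much, 2.5 kcal/mol against 0.5 kcal/mol in the median; the counts compare one setting with the other and give no verdict on either level.

This pair's own difference changes by 1.5 kcal/mol between the two settings, within the rule's 1.6 kcal/mol; and the trimethylsilyl member keeps the lower reaction energy from B3LYP-D3(BJ)/def2-SVP to ωB97M-V/def2-TZVP.

How often such an estimate holds was counted on some computed cases of the class; for further cases it may hold less often.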